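I start with the groups. In `C[C:5]1=[CH:2]CC[CH:7]=[CH:8]1` a methyl group sits on C5, and C5 stands next to C2. C2 and C7 each have a ring methylene beside them. C8 carries only hydrogen and lies between C5 and C7. In `CCC[CH:6]=[O:3]` a propyl chain sits on C6, and C6 is double-bonded to O3.

I write the whole step down: `C[C:5]1=[CH:2]CC[CH:7]=[CH:8]1.CCC[CH:6]=[O:3]>>CCC[C@H:6]1[C@@H:2]2CC[C@@H:7]([CH:8]=[C:5]2C)[O:3]1`.

As drawn, from left to right, this step is a hetero-Diels-Alder reaction of a diene with a heterodienophile.

Now I read the bonds off the two sides. C2-C6 forms. C7-O3 forms. C5-C8 rises to a double bond. C2-C5 drops to a single bond. C8-C7 drops to a single bond. C6-O3 drops to a single bond. At the saddle point the reacting atoms form a ring of six atoms, and the shape is endo, with propyl as the reference group. I take that saddle point and the minima on both sides as optimised at B3LYP-D3(BJ)/def2-SVP. Every other level here is a single point on those geometries.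

What is open? How high is the barrier at each level? What is the reaction energy at each? How far does each barrier stand from the value at the geometry's own level?

I fix the terms now: energies are given in electronic energy at B3LYP-D3(BJ)/def2-SVP in the gas phase and a barrier is counted from the separated molecules, unless something else is named. My starting value is a barrier that comes to 18.4 kcal/mol in electronic energy above the separated molecules at B3LYP-D3(BJ)/def2-SVP in the gas phase. I change the basis set alone, and on those geometries I get a barrier that comes to 17.5 kcal/mol in electronic energy above the separated molecules at B3LYP-D3(BJ)/6-31G(d)//B3LYP-D3(BJ)/def2-SVP in the gas phase. Then I change functional and basis set at once, and the calculation has a barrier that comes to 23.7 kcal/mol in electronic energy above the separated molecules at ωB97X-D/6-311+G(d,p)//B3LYP-D3(BJ)/def2-SVP in the gas phase. I keep that functional and take the remaining basis set, which brings a barrier that comes to 25.1 kcal/mol in electronic energy above the separated molecules at ωB97X-D/def2-TZVP//B3LYP-D3(BJ)/def2-SVP in the gas phase.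

Now the product end of the path. The calculation finds a reaction energy of -19.5 kcal/mol in electronic energy between the separate, relaxed molecules of the two sides at B3LYP-D3(BJ)/def2-SVP in the gas phase. With the basis set changed, I get a reaction energy of -19.6 kcal/mol in electronic energy between the separate, relaxed molecules of the two sides at B3LYP-D3(BJ)/6-31G(d)//B3LYP-D3(BJ)/def2-SVP in the gas phase. Next comes a reaction energy of -19.4 kcal/mol in electronic energy between the separate, relaxed molecules of the two sides at ωB97X-D/6-311+G(d,p)//B3LYP-D3(BJ)/def2-SVP in the gas phase. The remaining level has a reaction energy of -18.4 kcal/mol in electronic energy between the separate, relaxed molecules of the two sides at ωB97X-D/def2-TZVP//B3LYP-D3(BJ)/def2-SVP in the gas phase.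

Back to the barrier, and to the shifts, in the same order as before.

In electronic energy in the gas phase, the change from B3LYP-D3(BJ)/def2-SVP to B3LYP-D3(BJ)/6-31G(d)//B3LYP-D3(BJ)/def2-SVP moves the barrier, counted from the separated molecules, by 0.9 kcal/mol: the two values count as about the same. I turn to the other functional.

In electronic energy in the gas phase, the change from B3LYP-D3(BJ)/def2-SVP to ωB97X-D/6-311+G(d,p)//B3LYP-D3(BJ)/def2-SVP raises the barrier, counted from the separated molecules, by 5.3 kcal/mol. One level remains.

In electronic energy in the gas phase, the change from B3LYP-D3(BJ)/def2-SVP to ωB97X-D/def2-TZVP//B3LYP-D3(BJ)/def2-SVP raises the barrier, counted from the separated molecules, by 6.7 kcal/mol.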